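`[Rh+2:3]<-1<-2<-3<-4(<-[n:5]5c6[nH]nc(c6c(-c6ccccc6)c(c5-c5[cH:1]cccc5)C#N)C5CC5)(<-[cH]5[cH]1[cH]4[cH-]3[cH]25)[O:2]C(=[O:4])C(C)(C)C`

Our organic partner is a pyridine fused to a pyrazole, with a phenyl ring on the carbon beside the ring nitrogen N5, and it sits on the metal through N5. The step reads: `[Rh+2:3]<-1<-2<-3<-4(<-[n:5]5c6[nH]nc(c6c(-c6ccccc6)c(c5-c5[cH:1]cccc5)C#N)C5CC5)(<-[cH]5[cH]1[cH]4[cH-]3[cH]25)[O:2]C(=[O:4])C(C)(C)C>>[Rh+2:3]<-1<-2<-3<-4<-5(<-[cH-]6[cH]2[cH]3[cH]5[cH]64)(<-[O:2]=C(C(C)(C)C)[OH:4])[c:1]2ccccc2-c2c(C#N)c(-c3ccccc3)c3c(C4CC4)n[nH]c3[n:5]12` Energies and coordinates come from a neural network potential, OrbMol v2. The pyridine also carries a nitrile and another phenyl ring, and the pyrazole carries a cyclopropyl group; all three stand by as spectators in this step. An arrow shows a ligand atom that lends electrons to the metal, and arrows from neighbouring carbons stand together for one side-on hold. In the starting complex Rh3 bears cyclopentadienyl and pivalate. The step is a carbon-hydrogen cleavage at rhodium in which a bound carboxylate takes the hydrogen. By the drawing, Rh3-C1 and H1-O4 form, and C1-H1 breaks. Of the two carboxylate oxygens, O2 sits on the metal at the start and O4 stands free. This is a single step of the cycle, from a complex treated as formed. The system holds one positive charge in all, and the counterion was left out.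

The drawing leaves the shape open. How far does C1 sit from the metal before H1 moves? Does H1 travel in a straight line to O4? Does O2 keep its hold on Rh3 along the way? What angle does the new ring through N5 and C1 take at the metal?

Take the metal and C1 first. At the start C1 touches Rh3, though no bond is drawn. Rh3-C1 is 2.58 Å in the reactant form, 2.19 Å in the transition state and 2.02 Å in the product form. Now follow the hydrogen. In the reactant form C1-H1 is 1.09 Å, at the transition state 1.30 Å. At the transition state H1-O4 is 1.36 Å, in the product form 0.98 Å. At the transition state the angle C1-H1-O4 comes to 166°. Rh3-O2 passes from 2.03 Å through 2.07 Å at the saddle point to 2.14 Å. The angle N5-Rh3-C1 is 76° in the transition state and 78° in the product form. At the transition state the angle O2-Rh3-C1 comes to 102°. In the end the acid stays on Rh3 through O2, and C1 and N5 close a ring with the metal.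

Now the energies. OrbMol v2 imitates ωB97M-V/def2-TZVPD, and a small network taught at this level on like steps corrected the electronic energies. The electronic energies contain no zero-point energy, while a hydrogen moves in this step. Counting starts at the first minimum, with gas-phase electronic energy. The path crosses a 5.1 kcal/mol barrier. One initial conformer lies behind the barrier. Opening the carboxylate chelate comes before this step and is not in the barrier. The end lies 12.7 kcal/mol below the start, which leaves 17.8 kcal/mol for the reverse step.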